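How far apart do the two barriers of this step lie, and what should I allow for on the next step of its kind?

Start with the drawing: `C#[C:6][CH:8](C)[N:1](C)[C:2](C)=O>>C/[N:1]=[CH:8]\C.C#[C:6][C:2](C)=O`. The steps classed with this one are steps that start from one molecule, taken from two public data sets and computed anew; they share one pattern of bonds with it: a carbon-carbon bond forms, a carbon-carbon bond breaks, a carbon-nitrogen bond breaks and a carbon-nitrogen single bond becomes a double bond. Of a structure only the changing bonds, and which of them have an atom in common, decide on membership; 10 non-hydrogen atoms is the largest member's size.

The single reactant, `C#[C:6][CH:8](C)[N:1](C)[C:2](C)=O`, is a tertiary amide. N1 bears a methyl group, the acetyl carbon C2 and the secondary carbon C8. C2 carries its own methyl group and the carbonyl oxygen. C8 carries one hydrogen, a methyl group and an ethynyl group, attached through C6, the inner carbon of a terminal alkyne.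

Now read across the arrow. The acetyl carbon C2 parts from N1, and the N1-C2 bond breaks. The ethynyl group parts from C8, and the C8-C6 bond breaks. In the same step the C2-C6 bond forms and C8-N1 rises to a double bond. At the saddle point, C2, C6, C8 and N1 form a ring of four atoms.

Two molecules come out. The imine `C/[CH:8]=[N:1]\C` has its new double bond between C8, which now bears a hydrogen and a methyl group, and N1, which now bears one methyl group. The ketone `C#[C:6][C:2](C)=O` has its new bond at C2, which now bears the ethynyl group in place of nitrogen.

Barriers from the minimum at the reactant end of the path, in electronic energy, in the gas phase, on geometries optimised at B3LYP-D3(BJ)/def2-SVP. This step's barrier is 80.9 kcal/mol at B3LYP/def2-SVP and 79.1 kcal/mol at B3LYP-D3(BJ)/def2-SVP: it moves by -1.8 kcal/mol. Eight of ten of the 162 steps of its class computed alike show a move between -1.7 kcal/mol and +0.2 kcal/mol, with a median of -0.6 kcal/mol: this step lies under the lower end of that span. A median move of -0.6 kcal/mol is less than the scatter around it: the allowance counts for more than the median; what carries over to a next step computed alike is the barrier at B3LYP/def2-SVP plus the class's median, with an allowance of 1.1 kcal/mol, as an estimate of the barrier at B3LYP-D3(BJ)/def2-SVP: of the steps counted, eight of ten or more bear that out. If nothing is added, this step's barrier at B3LYP/def2-SVP is 1.8 kcal/mol off the one at B3LYP-D3(BJ)/def2-SVP; the sum with the median, 80.3 kcal/mol, is 1.2 kcal/mol off, outside the allowance. The 162 steps counted include this step.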